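`C[N:8]=[N+:7]=[N-:3].C[C:6]([N+](=O)[O-])=[CH2:1]>>C[N:8]1[N:7]=[N:3][C@:6](C)([N+](=O)[O-])[CH2:1]1`

`Fc1ccc([N:8]=[N+:7]=[N-:3])cc1.C[C:6]([N+](=O)[O-])=[CH2:1]>>C[C@@:6]1([N+](=O)[O-])[N:3]=[N:7][N:8](c2ccc(F)cc2)[CH2:1]1`

As drawn, from left to right, either reaction is a 1,3-dipolar cycloaddition of an azide to an alkene.

Both the methyl member and the 4-fluorophenyl member take the same alkene as partner: C6 carries a nitro group and a methyl group and is doubly bonded to the methylene carbon C1. Both also contain an azide, a chain of three nitrogen atoms. N8 bears the substituent and is doubly bonded to N7, the central atom, which carries the formal positive charge. The terminal N3 carries the formal negative charge and is also doubly bonded to N7. Two bonds form in each reaction: N8-C1 joins one end of the azide to the methylene carbon, and N3-C6 joins the other end to the carbon bearing the nitro group. No bond breaks outright as drawn. C1-C6 drops to a single bond, and N8-N7 drops to a single bond. The one group that is changed sits directly on N8, an atom that gains a bond. It is a methyl group in the methyl member. In the 4-fluorophenyl member it is a benzene ring attached through one carbon, with fluorine para to that attachment. Each product is a five-membered ring of N8, N7, N3, C6 and C1, with a double bond between N3 and N7. In that ring, C1 is a methylene carbon between N8 and C6, and C6 keeps its nitro and methyl groups.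

Either member's barrier starts from the separated molecules; no structure is optimised anew for the other kind of energy: geometries and harmonic frequencies are those of B3LYP-D3(BJ)/def2-SVP; gaps of 1.0 kcal/mol or less are left uncalled; all barriers here come from one level, B3LYP-D3(BJ)/def2-SVP, in the gas phase; the free energies are for 298.15 K, each molecule taken as an ideal gas at 1 atm; from two separated molecules a barrier in free energy also counts the free motion that is lost when the two move as one at the saddle point, which the electronic energy leaves out.

In electronic energy, the methyl member has a barrier of 10.1 kcal/mol and the 4-fluorophenyl member one of 11.3 kcal/mol; the gap is 1.2 kcal/mol, and the lower barrier is the methyl member's.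

The methyl member comes to a barrier of 24.3 kcal/mol in free energy, the 4-fluorophenyl member to one of 25.4 kcal/mol, a gap of 1.1 kcal/mol with the methyl member as the lower.

The barriers move by +14.2 kcal/mol for the methyl member and by +14.1 kcal/mol for the 4-fluorophenyl member between electronic energy and free energy; the 4-fluorophenyl member's barrier less the methyl member's makes a gap of +1.2 kcal/mol before the change and of +1.1 kcal/mol after, a move of 0.1 kcal/mol.

Across 490 counted pairs of 505 reactions in this class, the same change of the kind of energy moves a barrier by 13.8 kcal/mol in the median and a pair's gap by 0.5 kcal/mol, sizes without sign; eight of ten gaps move by 1.0 kcal/mol or less; where the gap is called in electronic energy, in 278 pairs, the order holds in free energy in 222, turns in none and is too close to call in 56; this pair is one of those counted.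

For a further pair of this class, the gap in free energy is estimated as the gap in electronic energy, plus or minus 1.0 kcal/mol in eight cases of ten; a barrier by itself moves by 13.8 kcal/mol in the median, at least twice as far as a gap (0.5 kcal/mol); these numbers are on the change of the kind of energy alone, not on how true the harmonic treatment is.

Worked on this pair: a move of 0.1 kcal/mol, within the 1.0 kcal/mol that eight of ten keep; and the order stands: the lower barrier is the methyl member's in electronic energy and in free energy.

How often such an estimate holds was counted on some computed cases of the class; for further cases it may hold less often.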